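A: Look at the groups on the reacting atoms in `COC(=O)[C:3]1=[CH:1][C@H:8]2[C@@](C)(SC)C[C@@H:9]1[O:6][C:5]2=O>>COC(=O)[C:3]1=[CH:9]C[C@](C)(SC)[CH:8]=[CH:1]1.O=[C:5]=[O:6]`. C3 carries the ester group and stands next to C9. C9 holds O6 and a methylene group. C5 is the lactone carbonyl carbon, set between O6 and C8. Beside C8 stands the quaternary carbon with its methyl and methylthio groups.

B: And the rings?

A: The carbon ring of the reactant has six atoms, and the lactone bridges it. C8-C5 and C9-O6 break. O6-C5 rises to a double bond, and so do C8-C1 and C3-C9, while C1-C3 drops to a single bond.

The step drawn here, read from left to right, is a retro-Diels-Alder loss of carbon dioxide from the bicyclic adduct of a 2-pyrone and an alkene.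

B: What would one expect from the drawing alone?

A: The forecaster reasoned that six electrons would shift in a cyclic array. It reasoned that the ester group should ease the barrier somewhat through conjugation. The forecaster argued that opening the bicyclic frame, forming carbon dioxide and gaining the conjugated diene would make the step clearly downhill in electronic energy. The forecaster judged the barrier from what it assumed for lactone bridges of this kind.

B: How high is the climb?

A: Energies are given in electronic energy at ωB97M-V/def2-TZVP//B3LYP-D3(BJ)/def2-SVP in the gas phase, unless something else is named, and a barrier is counted from the reactant at its lowest located minimum. The calculation arrives at a barrier in electronic energy above the reactant at its lowest located minimum at ωB97M-V/def2-TZVP//B3LYP-D3(BJ)/def2-SVP in the gas phase that comes to 37.2 kcal/mol. The blind forecast of 30.0 kcal/mol for the barrier in electronic energy above the reactant at its lowest located minimum at ωB97M-V/def2-TZVP//B3LYP-D3(BJ)/def2-SVP in the gas phase lies 7.2 kcal/mol under the calculated value.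

B: Does that number move with the kind of energy?

A: Zero-point energy brings a barrier in electronic energy with zero-point energy above the reactant at its lowest located minimum at ωB97M-V/def2-TZVP//B3LYP-D3(BJ)/def2-SVP in the gas phase that comes to 34.6 kcal/mol. Enthalpy brings a barrier in enthalpy above the reactant at its lowest located minimum at ωB97M-V/def2-TZVP//B3LYP-D3(BJ)/def2-SVP in the gas phase that comes to 34.8 kcal/mol. The harmonic treatment yields a barrier in free energy (harmonic, 1 atm) above the reactant at its lowest located minimum at ωB97M-V/def2-TZVP//B3LYP-D3(BJ)/def2-SVP in the gas phase that comes to 35.0 kcal/mol.

B: What is the treatment of low modes after Grimme?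

A: It places each vibration's entropy between that of a harmonic oscillator and that of a free rotor, closer to the rotor the softer the vibration, while zero-point energy and enthalpy stay harmonic. That treatment yields a barrier in free energy (low modes after Grimme, 1 atm) above the reactant at its lowest located minimum at ωB97M-V/def2-TZVP//B3LYP-D3(BJ)/def2-SVP in the gas phase that comes to 34.6 kcal/mol.

B: And the standard state?

A: The molar state has a barrier in free energy (harmonic, 1 M) above the reactant at its lowest located minimum at ωB97M-V/def2-TZVP//B3LYP-D3(BJ)/def2-SVP in the gas phase that comes to 35.0 kcal/mol. With the Grimme low modes it has a barrier in free energy (low modes after Grimme, 1 M) above the reactant at its lowest located minimum at ωB97M-V/def2-TZVP//B3LYP-D3(BJ)/def2-SVP in the gas phase that comes to 34.6 kcal/mol.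

B: Where does the step lead?

A: The path has a -7.9 kcal/mol reaction energy in electronic energy between the minima at the two ends of the path at ωB97M-V/def2-TZVP//B3LYP-D3(BJ)/def2-SVP in the gas phase. The step shows a -11.4 kcal/mol reaction energy in electronic energy between the minima at the two ends of the path at B3LYP-D3(BJ)/def2-SVP in the gas phase. The two sides have a -3.5 kcal/mol reaction energy in electronic energy between the separate, relaxed molecules of the two sides at ωB97M-V/def2-TZVP//B3LYP-D3(BJ)/def2-SVP in the gas phase. The blind forecast of -22.0 kcal/mol for the reaction energy in electronic energy between the separate, relaxed molecules of the two sides at ωB97M-V/def2-TZVP//B3LYP-D3(BJ)/def2-SVP in the gas phase lies 18.5 kcal/mol under the calculated value.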